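What happens in this step, `C[N@+:7](c1ccccc1F)([CH2:2][C:1]#[CH:3])[O-:4]>>C[N:7](c1ccccc1F)[O:4][CH:3]=[C:1]=[CH2:2]`, and what barrier does the calculation give for it?

C3-O4 has to be made and C2-N7 has to be broken. As drawn, from left to right, this step is a [2,3] shift of propargylamine N-oxides to O-allenyl hydroxylamines. The reactant `[CH:3]#[C:1][CH2:2][N@@+:7](C)([O-:4])c1ccccc1F` is an amine N-oxide. Its N7 carries a formal positive charge and four groups: a methyl group, a phenyl ring with fluorine on the ring carbon next to the point of attachment, the oxygen O4 with a formal negative charge, and the methylene carbon C2. From C2 the chain runs to C1, and C1 is joined by a triple bond to the terminal carbon C3, which bears one hydrogen. In the product `[CH2:2]=[C:1]=[CH:3][O:4][N:7](C)c1ccccc1F`, the new C3-O4 bond links the oxygen to the chain, C1-C2 rises to a double bond, and C3-C1 is double where the reactant has it triple. C3, C1 and C2 now make up an allene unit: C3 bears O4 and one hydrogen, and C2 is a methylene end. N7 is neutral, O4 carries no formal charge, and the two stay bonded to each other.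

Barriers from the reactant at its lowest located minimum, in electronic energy, in the gas phase, on geometries optimised at B3LYP-D3(BJ)/def2-SVP. The barrier of this step: 11.5 kcal/mol at B3LYP/def2-SVP; 11.7 kcal/mol at B3LYP-D3(BJ)/def2-SVP; the move, +0.2 kcal/mol. Of its class 36 steps are computed alike: for them that move has a median of 0.0 kcal/mol, and eight of ten lie between -1.3 kcal/mol and +0.3 kcal/mol: this step lies inside that span. At 0.0 kcal/mol the class's median move adds little, so the allowance matters most; on a next step computed alike the B3LYP/def2-SVP barrier and the class's median together estimate the barrier that B3LYP-D3(BJ)/def2-SVP would give, allowance 1.3 kcal/mol: eight of ten or more of the counted steps lay inside. If nothing is added, this step's barrier at B3LYP/def2-SVP is 0.2 kcal/mol off the one at B3LYP-D3(BJ)/def2-SVP; adding the median gives 11.5 kcal/mol and leaves 0.2 kcal/mol: within the allowance. This step is itself among the 36 steps counted. This step's barrier is better taken from ωB97M-V/def2-TZVP, which on the same geometries gives 21.8 kcal/mol.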